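Notes to self on the ring closure of `C[C:2]([C:6](=[O:5])O)=[C:9](O)O` to `C[C:2]1=[C:6](O)[O:5][C:9]1(O)O`. Start with what sits where. C2 carries a methyl group and is joined to both C6 and C9. C6 is the carbon of the carboxylic acid group: it bears a hydroxyl group and the carbonyl oxygen O5. C9 carries two hydroxyl groups and is drawn with a double bond to C2. The four reacting atoms make a chain, O5, C6, C2, C9, and the product joins its two ends. With labels the step is `C[C:2]([C:6](O)=[O:5])=[C:9](O)O>>C[C:2]1=[C:6](O)[O:5][C:9]1(O)O`.

Reading the drawings: C9-O5 forms, and that closes a ring of four atoms. C9-C2 drops to a single bond. C6-C2 rises to a double bond. C6-O5 drops to a single bond. No hydrogen changes place in the drawings, and C9 ends up bonded to three oxygens.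

What would one say from the structures alone? The forecaster reasoned that only one new bond is made and no hydrogen moves, so the path should run in one stage through one transition state. The forecaster argued that closing the small ring gives up the carbonyl double bond and the conjugation of the open chain, so the step should cost energy overall. The forecaster inferred from this that the transition state should be late. The forecaster thought the two hydroxyl groups on C9 would help somewhat. It reasoned that the barrier would still be high, and it expected the cost of the overall step to push it up further.

Now the path itself. Conventions once: what follows is electronic energy at B3LYP-D3(BJ)/def2-SVP in the gas phase wherever nothing else is named, with each barrier counted from the minimum at the reactant end of the path; bond orders are Wiberg bond orders in the IAO basis and charges are IAO charges.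

The thing to watch is the gap between C9 and O5. Midway through, 50% into the stretch of the path in which the bonds change, the electronic energy at B3LYP-D3(BJ)/def2-SVP in the gas phase stands at 56.8 kcal/mol above the minimum at the reactant end of the path; C9-O5 is 2.06 Å long (bond order 0.29). Where is the top of the climb? The calculation says that the transition state lies at 63% of the stretch of the path in which the bonds change. On where that places it: the blind forecast that the transition state would be late does not hold: judged by how far the bond changes have come, the transition state is central.

Next, the product end of the stretch, again with an eye on the new ring bond. There, 97% into the stretch of the path in which the bonds change, the electronic energy at B3LYP-D3(BJ)/def2-SVP in the gas phase stands at 55.3 kcal/mol above the minimum at the reactant end of the path; C9-O5 is 1.63 Å long (bond order 0.66).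

On the course of the bond changes: the blind forecast that the path would run in one stage holds: along the path the bonds change in one stage.

How high is the climb? The calculation gives a barrier of 57.1 kcal/mol in electronic energy above the minimum at the reactant end of the path at B3LYP-D3(BJ)/def2-SVP in the gas phase. Single points on the same geometries give a barrier of 52.3 kcal/mol in electronic energy above the minimum at the reactant end of the path at ωB97M-V/def2-TZVP//B3LYP-D3(BJ)/def2-SVP in the gas phase. On the height: the blind forecast of 40.0 kcal/mol for the barrier in electronic energy above the minimum at the reactant end of the path at B3LYP-D3(BJ)/def2-SVP in the gas phase came out 17.1 kcal/mol too low.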